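Take the bonds that have to be made and broken, and read them by their atom labels off the reaction as drawn: `COC(=O)Oc1ccc(-[n:2]2[n:1][n:5][c:8](C)[n:7]2)cc1>>COC(=O)Oc1ccc([N-:2][N+:7]#[C:8]C)cc1.[N:1]#[N:5]`. As drawn, from left to right, this step is a loss of dinitrogen from a 2,5-disubstituted tetrazole to a nitrile imine.

What is the starting molecule? In `COC(=O)Oc1ccc(-[n:2]2[n:1][n:5][c:8](C)[n:7]2)cc1` a benzene ring carries two groups in para position. One is a methyl carbonate: an oxygen on the benzene ring, joined to a carbonyl carbon that bears a methoxy group. The other is the tetrazole, attached through N2. Walk round this five-membered ring and you meet N2, N1, N5, C8 and N7, and then N2 again: four nitrogens and one carbon. N2 bears the aryl group, C8 bears a methyl group, and N1, N5 and N7 bear no substituent.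

Which bonds break? Two of them: C8-N5 and N2-N1. These two cuts lie on either side of the pair N1 and N5, so that pair leaves the ring as one unit. And what is made? No two atoms that were apart in the reactant become bonded here. Instead, two bonds already present change their order as drawn. N1-N5 rises to a triple bond, and the pair is now `N#N`. C8-N7 rises to a triple bond in the other product, `C[C:8]#[N+:7][N-:2]c1ccc(OC(=O)OC)cc1`. In that open chain, C8 bears the methyl group, N7 carries a positive formal charge, and N2 carries a negative formal charge beside the aryl group. What about the rest of the molecule? The benzene ring and the methyl carbonate stand as drawn on both sides of the arrow.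

B3LYP-D3(BJ)/def2-SVP, gas phase, for energies, geometries and harmonic frequencies alike; in this class one molecule passes through the saddle point, and both barriers count from the reactant at its lowest located minimum. The energy that vibrations keep at absolute zero, the zero-point energy, differs between starting point and saddle point: that difference is added. In electronic energy 39.1 kcal/mol, with zero-point energy 35.5 kcal/mol: this reaction's correction comes to -3.6 kcal/mol. 197 reactions counted for the class: a median correction of -3.7 kcal/mol, four in five between -3.9 kcal/mol and -3.6 kcal/mol. Among these reactions a correction of -3.7 kcal/mol brought the electronic barrier to the one with zero-point energy, within a margin of 0.2 kcal/mol, in at least four cases in five. 39.1 kcal/mol less 3.7 kcal/mol leaves 35.4 kcal/mol; computed: 35.5 kcal/mol; the gap, 0.1 kcal/mol, lies inside the margin.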